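`c1coc([C@H:1]([F:8])[CH2:2][SiH3:5])c1`

Which of Si5-F8, Si5-C2 and C1-F8 has to be made, and which broken, in `c1coc([C@H:1]([F:8])[CH2:2][SiH3:5])c1>>[F:8][SiH3:5].c1coc([CH:1]=[CH2:2])c1`?

The step drawn here, read from left to right, is a four-centre beta-elimination of a 2-substituted ethylsilane.

Si5-F8 is the one new bond on the product side. Si5-C2 breaks and C1-F8 breaks, and C2-C1 rises to a double bond in the same step.

What is the molecule on the left? `[F:8][C@H:1]([CH2:2][SiH3:5])c1ccco1` is a furan with a two-carbon chain on the ring carbon next to the oxygen. C1, the chain carbon joined to the ring, carries F8 and one hydrogen and is a stereocentre, drawn with one defined configuration. C2 is a methylene group whose bond to Si5 links the chain to a silyl group with three hydrogens. F8 and Si5 stand on neighbouring carbons, so F8, C1, C2 and Si5 are the four reacting atoms.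

What stands on the right? There are two molecules. One is fluorosilane, `[F:8][SiH3:5]`, with F8 on Si5. The other is a furan with a vinyl group, `[CH2:2]=[CH:1]c1ccco1`, whose inner carbon is C1 and whose methylene end is C2. C1 is no stereocentre on this side.

Everything here is at B3LYP-D3(BJ)/def2-SVP in the gas phase, the geometries and harmonic frequencies too; both reaction energies are taken between the separate, relaxed molecules of the two sides, the reactant side's energy being taken off the product side's; the class is one in which one molecule becomes two; each species counts as an ideal gas at 1 atm, 298.15 K.

This step's reaction energy: -12.9 kcal/mol in electronic energy, -25.3 kcal/mol in free energy; the correction is -12.4 kcal/mol.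

The entropy term alone comes to -10.7 kcal/mol: two molecules move and turn freely where one did, and what was vibration is now free motion; zero-point energy and thermal enthalpy make up the other -1.7 kcal/mol of the correction.

Whatever the class, over 8,144 computed steps in which one molecule becomes two, the largest with 24 non-hydrogen atoms, the correction has a median of -15.1 kcal/mol, and four in five lie between -17.1 kcal/mol and -13.3 kcal/mol; a step of an unknown class can go by this: take 15.1 kcal/mol off its electronic reaction energy, give or take 2.0 kcal/mol. The margin is too narrow for some kinds of splitting, though, which take off about 18 kcal/mol.

-13.3 kcal/mol is the median correction of 158 counted steps of this one class; four in five of them lie from -14.4 kcal/mol to -12.7 kcal/mol; this step's own correction lies over that range.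

Knowing the class sharpens the estimate: take 13.3 kcal/mol off the electronic reaction energy of a further step to reach the one in free energy, margin 1.1 kcal/mol, as far as that range reaches from the median; what the margin covers is the correction's spread, not the error of a reaction energy.

On this step the coarser rule gives -28.0 kcal/mol against -25.3 kcal/mol computed: 2.7 kcal/mol apart, outside the coarser rule's margin of 2.0 kcal/mol.

The class's rule on this step: -12.9 kcal/mol less 13.3 kcal/mol gives -26.2 kcal/mol, 0.9 kcal/mol from the computed -25.3 kcal/mol, inside the class's margin of 1.1 kcal/mol; the nearer estimate is the class's; since the class's margin is the longer side of the class's range, a step beyond the end nearer the median can still lie inside that margin.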